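What can be read off the drawings before any energy is known? The diene is `Br[c:1]1[cH:2][cH:8]o[cH:7]1`, a five-membered ring with one oxygen, in which C7 and C8 flank that oxygen and C1 carries the bromine. Its partner is `[CH2:4]=[C:3](F)C(=O)OC`, where C3 bears both the fluorine and the ester group and C4 is a plain methylene end. In the product `COC(=O)[C@@:3]1(F)[CH2:4][C@H:7]2O[C@@H:8]1[CH:2]=[C:1]2Br` two bonds are new: C8-C3 forms and C7-C4 forms. C2-C1 rises to a double bond, while C3-C4 drops to a single bond. The reacting atoms make up a ring of six at the transition state, which is exo and s-cis.

How high should the climb be? The forecaster reasoned that the stabilisation of the furan ring has to be given up, which should push the barrier above that of an open-chain diene. It thought that the bromine on C1 pulls electron density out of the diene, and that this would add a further penalty. The forecaster argued that the ester group and the fluorine activate the alkene. It expected another penalty from the quaternary centre made at C3. For the reaction energy the forecaster reasoned that two sigma bonds replace two pi bonds, but that the lost ring stabilisation and the bicyclic frame would leave only a limited release of energy.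

Before any number can be weighed, its convention has to be known: what follows is electronic energy at ωB97M-V/def2-TZVP on geometries from B3LYP-D3(BJ)/def2-SVP in the gas phase wherever nothing else is named, with each barrier counted from the separated molecules. With that fixed, the calculation finds an 18.9 kcal/mol barrier in electronic energy above the separated molecules at ωB97M-V/def2-TZVP//B3LYP-D3(BJ)/def2-SVP in the gas phase. On the height of the saddle point, the blind forecast of 24.0 kcal/mol for the barrier in electronic energy above the separated molecules at ωB97M-V/def2-TZVP//B3LYP-D3(BJ)/def2-SVP in the gas phase came out 5.1 kcal/mol too high. For the whole step the computed result is a reaction energy of -16.5 kcal/mol in electronic energy between the separate, relaxed molecules of the two sides at ωB97M-V/def2-TZVP//B3LYP-D3(BJ)/def2-SVP in the gas phase. The blind forecast of -12.0 kcal/mol for the reaction energy in electronic energy between the separate, relaxed molecules of the two sides at ωB97M-V/def2-TZVP//B3LYP-D3(BJ)/def2-SVP in the gas phase came out 4.5 kcal/mol too high.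

From where else can the same saddle point be counted? The two partners form a complex on their way, and from it one obtains a 23.7 kcal/mol barrier in electronic energy above the complex of the two partners at ωB97M-V/def2-TZVP//B3LYP-D3(BJ)/def2-SVP in the gas phase.

What do other levels make of the same geometries? Side by side, keeping the structures of the saddle point and of the minima on both sides as B3LYP-D3(BJ)/def2-SVP gave them, the barrier in electronic energy above the separated molecules in the gas phase is 14.1 kcal/mol at B3LYP-D3(BJ)/def2-SVP, 18.0 kcal/mol at B3LYP-D3(BJ)/def2-TZVP, 15.4 kcal/mol at M06-2X/6-31G(d), 13.8 kcal/mol at PBE0-D3(BJ)/def2-TZVP and 18.9 kcal/mol at ωB97M-V/def2-TZVP. Against the geometry's own level, going from B3LYP-D3(BJ)/def2-SVP to B3LYP-D3(BJ)/def2-TZVP//B3LYP-D3(BJ)/def2-SVP, in electronic energy in the gas phase, raises the barrier, counted from the separated molecules, by 4.0 kcal/mol. Likewise, going from B3LYP-D3(BJ)/def2-SVP to M06-2X/6-31G(d)//B3LYP-D3(BJ)/def2-SVP, in electronic energy in the gas phase, raises the barrier, counted from the separated molecules, by 1.3 kcal/mol. For the remaining functional, going from B3LYP-D3(BJ)/def2-SVP to PBE0-D3(BJ)/def2-TZVP//B3LYP-D3(BJ)/def2-SVP, in electronic energy in the gas phase, moves the barrier, counted from the separated molecules, by 0.3 kcal/mol, which counts as about the same.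

What does a surrounding medium change? In the polar case, going from the gas phase to the SMD (solvation model based on density) continuum model of acetonitrile at B3LYP-D3(BJ)/def2-SVP, in electronic energy, lowers the barrier, counted from the separated molecules, by 1.8 kcal/mol. With the other model of that solvent, going from the gas phase to a conductor-like polarizable continuum model of acetonitrile at B3LYP-D3(BJ)/def2-SVP, in electronic energy, moves the barrier, counted from the separated molecules, by 1.0 kcal/mol, which counts as about the same. Turning to toluene, going from the gas phase to the SMD (solvation model based on density) continuum model of toluene at B3LYP-D3(BJ)/def2-SVP, in electronic energy, moves the barrier, counted from the separated molecules, by 0.9 kcal/mol, which counts as about the same.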